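`CO[C:3]1=[CH:9][C@H:11]2[O:5][C:4](=O)[C@@H:8]1[C:10](SC)=[C:2]2C>>CO[c:3]1[cH:9][cH:11][c:2](C)[c:10](SC)[cH:8]1.O=[C:4]=[O:5]`

`CO[C:3]1=[CH:9][C@H:11]2[O:5][C:4](=O)[C@@H:8]1[C:10](Br)=[C:2]2C>>CO[c:3]1[cH:9][cH:11][c:2](C)[c:10](Br)[cH:8]1.O=[C:4]=[O:5]`

Taken from left to right as drawn, the one reaction is a retro-Diels-Alder loss of carbon dioxide from the bicyclic adduct of a 2-pyrone and an alkyne and so is the other.

The methylthio member and the bromo member share one frame on the left-hand side: a bicycle whose bridgeheads C8 and C11 are joined by three two-atom bridges, C3-C9, C10-C2 and the lactone bridge C4-O5. The right-hand side of each holds two molecules: a benzene ring made of the six carbons C8, C3, C9, C11, C2 and C10, and carbon dioxide, made of C4, O5 and the carbonyl oxygen on C4. Two bonds break, C8-C4 and C11-O5, and no new connection between atoms appears. O5-C4 rises to a double bond. C8-C3, C8-C10, C9-C11 and C11-C2, drawn single on the left-hand side, gain double-bond character in the ring, and C3-C9 and C10-C2, drawn double there, become bonds of that ring. The one change from member to member is the group on C10: a methylthio group in the methylthio member, a bromo group in the bromo member. On the left-hand side the group stands on a doubly bonded carbon next to C8, an end of the broken bond C8-C4. On the right-hand side it stands on the ring carbon between C8 and C2.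

One definition serves both members: right-hand side less left-hand side, taken between the separate, relaxed molecules of the two sides; lower means further towards the negative; at 1.0 kcal/mol or less apart, two reaction energies are too close to call; the four reaction energies are electronic energies, computed at B3LYP-D3(BJ)/def2-SVP; the structures of reactants and products were optimised once, in the gas phase, and both media use them. In the gas phase the reaction energy of the methylthio member is -42.0 kcal/mol and that of the bromo member -43.7 kcal/mol, so that the bromo member lies 1.7 kcal/mol lower. In a conductor-like polarizable continuum model of toluene, -40.5 kcal/mol is computed as the reaction energy of the methylthio member, -42.1 kcal/mol as that of the bromo member: the bromo member is lower in reaction energy by 1.6 kcal/mol. The bromo member's reaction energy less the methylthio member's equals the energy of an exchange on paper, in which the bromo member's reaction runs forwards and the methylthio member's backwards. From the gas phase to the conductor-like model of toluene, +1.5 kcal/mol is the shift of the methylthio member's reaction energy and +1.6 kcal/mol that of the bromo member's; the difference was -1.7 kcal/mol and becomes -1.6 kcal/mol: a change of 0.1 kcal/mol. From 245 reactions of this class 326 pairs were formed and counted: by size, reaction energies shift by 1.6 kcal/mol in the median and differences change by 0.1 kcal/mol; eight in ten differences change by no more than 0.3 kcal/mol; a lower member is named in the gas phase in 247 pairs; in the conductor-like model of toluene that member stays lower in 239, gives way in none, and the call is too close in 8; this pair was itself counted. If the pair is a new one of this class, estimate the difference in the conductor-like model of toluene by the one in the gas phase; eight times out of ten the two lie within 0.3 kcal/mol; in 239 of the 247 ranked pairs the lower member stays the same; for a single reaction energy the median shift is 1.6 kcal/mol, two times the difference's 0.1 kcal/mol or more; what is measured is the change of medium, not the error of the continuum model. For this pair the rule is off by 0.1 kcal/mol, a miss within the 0.3 kcal/mol that covers eight pairs in ten; and the bromo member keeps the lower reaction energy from the gas phase to the conductor-like model of toluene.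

How often such an estimate holds was counted on some computed cases of the class; for further cases it may hold less often.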